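The groups at the reacting atoms can be read off the drawing: `C/[N:8]=[C:6](\C1CC1)[N-:9][N+:4]#[C:2]c1ccc(Cl)cc1>>C[n:8]1[c:6](C2CC2)[n:9][n:4][c:2]1-c1ccc(Cl)cc1`. As drawn, from left to right, this step is a ring closure of an N-imidoyl nitrile imine to a 4H-1,2,4-triazole. In the reactant a chain of five atoms runs from N8 through C6, N9 and N4 to C2. N8 carries a methyl group and is drawn with a double bond to C6. C6 carries a cyclopropyl group and is joined by a single bond to N9, which bears the formal negative charge. N9 is singly bonded to N4, which bears the formal positive charge and is drawn with a triple bond to C2. C2, the other end of the chain, carries a para-chlorophenyl group. The two formal charges sit on neighbouring atoms, and the molecule is neutral overall. One bond forms, C2-N8, between the two ends of the chain, and it closes a five-membered ring. C6-N8 drops to a single bond. N9-C6 rises to a double bond. C2-N4, triple in the reactant, is drawn double in the product. In the product N8 is a ring nitrogen carrying the methyl group, bonded to C2 with its para-chlorophenyl group and to C6 with its cyclopropyl group; N9 and N4 are neighbouring ring nitrogens with no formal charge. Both barriers start from the reactant at its lowest located minimum; B3LYP-D3(BJ)/def2-SVP, gas phase, is the level of geometries, harmonic frequencies and energies alike; in this class one molecule passes through the saddle point. Zero-point energy is what a molecule's vibrations keep at absolute zero; a barrier takes in its change from starting point to saddle point. This step shows 4.3 kcal/mol as electronic barrier and 3.9 kcal/mol with zero-point energy, hence a correction of -0.4 kcal/mol. Over 65 counted steps of the class: a median correction of -0.5 kcal/mol, -0.6 kcal/mol to -0.4 kcal/mol for four in five; this step's correction lies at the upper end of that range. For a further step of the class: its electronic barrier less 0.5 kcal/mol, margin 0.1 kcal/mol: enough in at least four of five counted steps. Tried on this step: 4.3 kcal/mol with 0.5 kcal/mol taken off comes to 3.8 kcal/mol; the calculation gives 3.9 kcal/mol: 0.1 kcal/mol off, inside the margin.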